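Two bonds have to be made in `Br[C:7]([CH:3]=[CH2:6])=[CH2:8].CSC1=CC(=O)[CH:9]=[CH:2]C1=O>>CSC1=CC(=O)[C@H:9]2[CH2:8][C:7](Br)=[CH:3][CH2:6][C@H:2]2C1=O`: C6-C2 and C8-C9. Nothing as drawn has to break outright. What else has to change? C6-C3 drops to a single bond, C7-C8 drops to a single bond, C2-C9 drops to a single bond, and C3-C7 rises to a double bond. The bromine stays on C7, and C2 and C9 each carry one hydrogen and have a carbonyl carbon as neighbour. As drawn, from left to right, this step is a Diels-Alder reaction.

What has to be known about the path itself? Its geometries, to begin with: the saddle point and the minima on both sides were optimised at B3LYP-D3(BJ)/def2-SVP, and at the saddle point the reacting atoms form a ring of six atoms, exo. Every other level is a single point on those geometries. How high is the barrier, then? Does a barrier quoted at one level stay put when the level is exchanged, and if it does not, by how much does it differ?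

Here the level is B3LYP-D3(BJ)/def2-SVP in the gas phase, energies are told in electronic energy and a barrier is measured from the separated molecules, save where something else is named. On the geometry's own footing the calculation finds a barrier that comes to 9.1 kcal/mol in electronic energy above the separated molecules at B3LYP-D3(BJ)/def2-SVP in the gas phase. What does the next level bring? It brings a barrier that comes to 19.4 kcal/mol in electronic energy above the separated molecules at B3LYP/6-31G(d)//B3LYP-D3(BJ)/def2-SVP in the gas phase. A further single point on the same saddle point yields a barrier that comes to 9.6 kcal/mol in electronic energy above the separated molecules at PBE0-D3(BJ)/def2-TZVP//B3LYP-D3(BJ)/def2-SVP in the gas phase. The one after it yields a barrier that comes to 15.8 kcal/mol in electronic energy above the separated molecules at ωB97M-V/def2-TZVP//B3LYP-D3(BJ)/def2-SVP in the gas phase. Another still comes out as a barrier that comes to 16.5 kcal/mol in electronic energy above the separated molecules at ωB97X-D/def2-TZVP//B3LYP-D3(BJ)/def2-SVP in the gas phase.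

And what separates the two sides of the step? The geometry's own level has a reaction energy of -44.8 kcal/mol in electronic energy between the separate, relaxed molecules of the two sides at B3LYP-D3(BJ)/def2-SVP in the gas phase. The single points on the same minima give, in turn, a reaction energy of -34.8 kcal/mol in electronic energy between the separate, relaxed molecules of the two sides at B3LYP/6-31G(d)//B3LYP-D3(BJ)/def2-SVP in the gas phase. Next stands a reaction energy of -48.5 kcal/mol in electronic energy between the separate, relaxed molecules of the two sides at PBE0-D3(BJ)/def2-TZVP//B3LYP-D3(BJ)/def2-SVP in the gas phase. Then comes a reaction energy of -46.0 kcal/mol in electronic energy between the separate, relaxed molecules of the two sides at ωB97M-V/def2-TZVP//B3LYP-D3(BJ)/def2-SVP in the gas phase. The list closes with a reaction energy of -45.6 kcal/mol in electronic energy between the separate, relaxed molecules of the two sides at ωB97X-D/def2-TZVP//B3LYP-D3(BJ)/def2-SVP in the gas phase.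

A sceptic now asks for each distance from the geometry's own level, taken barrier by barrier in the same order. For the opening single point, going from B3LYP-D3(BJ)/def2-SVP to B3LYP/6-31G(d)//B3LYP-D3(BJ)/def2-SVP, in electronic energy in the gas phase, raises the barrier, counted from the separated molecules, by 10.3 kcal/mol. For the next, going from B3LYP-D3(BJ)/def2-SVP to PBE0-D3(BJ)/def2-TZVP//B3LYP-D3(BJ)/def2-SVP, in electronic energy in the gas phase, moves the barrier, counted from the separated molecules, by 0.5 kcal/mol: the two values count as about the same. For the one after it, going from B3LYP-D3(BJ)/def2-SVP to ωB97M-V/def2-TZVP//B3LYP-D3(BJ)/def2-SVP, in electronic energy in the gas phase, raises the barrier, counted from the separated molecules, by 6.7 kcal/mol. And for the remaining one, going from B3LYP-D3(BJ)/def2-SVP to ωB97X-D/def2-TZVP//B3LYP-D3(BJ)/def2-SVP, in electronic energy in the gas phase, raises the barrier, counted from the separated molecules, by 7.4 kcal/mol.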